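Question: which bonds change in the step `COC(=O)[CH:6]=[N+:3]=[N-:5].CC[C:8](C)=[S:7]>>CC[C@:8]1(C)[N:5]=[N:3][C@H:6](C(=O)OC)[S:7]1`, and what stands at the atoms that react?

Answer: two bonds have to be made, C6-S7 and N5-C8. C6-N3 drops to a single bond, and S7-C8 drops to a single bond.

As drawn, from left to right, this step is a 1,3-dipolar cycloaddition of a diazo compound to a thiocarbonyl group.

The left side holds two molecules. The diazo compound `COC(=O)[CH:6]=[N+:3]=[N-:5]` has the chain C6, N3, N5, with C6 as its carbon end, N5 as its terminal nitrogen and N3 in the middle. As drawn, N3 carries a formal positive charge and N5 a formal negative charge. C6 bears a methyl ester group and one hydrogen. The other molecule, `CC[C:8](C)=[S:7]`, is a thioketone: S7 and C8 are the two atoms of its thiocarbonyl group, and C8 bears a methyl group and an ethyl group.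

The right side holds one molecule, `CC[C@:8]1(C)[N:5]=[N:3][C@H:6](C(=O)OC)[S:7]1`. Its five-membered ring runs C6, S7, C8, N5, N3 and back to C6, with two carbons, two nitrogens and one sulfur as ring atoms. The formal charges on N3 and N5 are gone in this structure, which is neutral at every atom as drawn. C6 and C8 are stereocentres in the product, and the drawing fixes a configuration at each of them; neither atom is a stereocentre in its reactant.

A single level serves throughout, B3LYP-D3(BJ)/def2-SVP in the gas phase, for geometries and harmonic frequencies too; both reaction energies are taken between the separate, relaxed molecules of the two sides, the reactant side's energy being taken off the product side's; the class is one in which two molecules become one.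

For this step the calculation gives a reaction energy of -23.2 kcal/mol in electronic energy and of -19.2 kcal/mol with zero-point energy: its correction is +4.0 kcal/mol.

Zero-point energy is what vibrations hold even at absolute zero; one molecule made from two has more vibrations than the two had together.

Whatever the class, over 22,029 computed steps in which two molecules become one, the largest with 28 non-hydrogen atoms, the median of the corrections is +4.5 kcal/mol and four in five fall between +3.4 kcal/mol and +5.6 kcal/mol; a step of an unknown class can go by this: add 4.5 kcal/mol to its electronic reaction energy, give or take 1.1 kcal/mol. That margin comes from the classes counted, most of them cycloadditions, and holds less often outside them.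

For the 71 steps counted in this class alone the correction has a median of +4.0 kcal/mol and spans +3.4 kcal/mol to +4.7 kcal/mol in four cases of five; this step's own correction lies inside that range.

To estimate the reaction energy with zero-point energy of a further step of this class, add 4.0 kcal/mol to its electronic reaction energy and allow 0.7 kcal/mol, as far as that range reaches from the median; such a margin covers the correction alone and says nothing of how accurate either reaction energy is.

This step by the coarser rule: -18.7 kcal/mol, against -19.2 kcal/mol from the calculation, a gap of 0.5 kcal/mol, inside that rule's margin of 1.1 kcal/mol.

The class's rule on this step: -23.2 kcal/mol plus 4.0 kcal/mol gives -19.2 kcal/mol, which is the computed value to the tenth; here the class's rule comes nearer.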